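Which groups sit on or next to the reacting atoms? You can read them off the reaction as drawn: `O=c1o[cH:6][cH:1][cH:4][cH:8]1.COC(=O)[C:7](NC(C)=O)=[CH2:9]>>COC(=O)[C@@:7]1(NC(C)=O)[C@@H:8]2C(=O)O[C@@H:6]([CH:1]=[CH:4]2)[CH2:9]1`. The step drawn here, read from left to right, is a Diels-Alder reaction of a 2-pyrone with an alkene.

Take the left-hand molecule, `O=c1[cH:8][cH:4][cH:1][cH:6]o1`. It is a six-membered ring of five carbons and one oxygen, and one of those carbons is a carbonyl carbon. Walk round it from the ring oxygen and you meet C6, C1, C4, C8 and then the carbonyl carbon, which closes the ring back to the oxygen. So C6 carries one hydrogen and is bonded to the ring oxygen, while C8 carries one hydrogen and is bonded to the carbonyl carbon. C1 and C4, each with one hydrogen, lie between them. As drawn, the double bonds of the ring are C1-C6 and C8-C4.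

What about the partner, `[CH2:9]=[C:7](NC(C)=O)C(=O)OC`? It is an alkene. C9 is a methylene end, and C7 bears a methyl ester group and an acetylamino group, attached through its nitrogen.

Which bonds change? Two bonds form: C8-C7 joins the ring carbon beside the carbonyl carbon to the substituted alkene carbon, and C6-C9 joins the ring carbon on the oxygen to the methylene end. C7-C9 drops to a single bond. In the pyrone ring, C1-C6 and C8-C4 each drop to a single bond, and C4-C1 rises to a double bond.

What is new in the product, `COC(=O)[C@:7]1(NC(C)=O)[CH2:9][C@@H:6]2[CH:1]=[CH:4][C@H:8]1C(=O)O2`? A ring of six carbons runs through C6, C1, C4, C8, C7 and C9, and the carbonyl carbon and ring oxygen now form a bridge between C8 and C6. C7 is a quaternary carbon bearing the ester group, the acetylamino group, C8 and C9.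

Counted from the separated molecules: electronic energies, gas phase, geometries from B3LYP-D3(BJ)/def2-SVP throughout. This step's barrier reads 8.3 kcal/mol at B3LYP-D3(BJ)/def2-SVP and 17.1 kcal/mol at ωB97M-V/def2-TZVP, a move by +8.8 kcal/mol. That move has a median of +5.0 kcal/mol in its class (57 steps computed alike) and runs from +4.0 kcal/mol to +7.0 kcal/mol in eight of ten: this step lies over the upper end of that span. In eight of ten or more of these steps the class's median, added to the barrier at B3LYP-D3(BJ)/def2-SVP, gave the barrier at ωB97M-V/def2-TZVP to within 2.0 kcal/mol: on a next step of the class computed alike allow for that much. This step's own sum, 13.3 kcal/mol, misses its barrier at ωB97M-V/def2-TZVP by 3.8 kcal/mol: more than the allowance; with nothing added the two barriers lie 8.8 kcal/mol apart; this step is one of the 57 steps counted.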